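What has to be known first? The drawing, and what sits on which atom: `C1CC1[N+:6](=[CH2:7])[O-:5].Fc1cc(F)cc([C:9]#[CH:1])c1>>Fc1cc(F)cc([C:9]2=[CH:1][CH2:7][N:6](C3CC3)[O:5]2)c1`. On the first partner, N6 carries a cyclopropyl group, the oxygen O5 and the methylene end C7. On the second partner, the terminal carbon C1 carries a hydrogen, and C9 carries a phenyl ring with two fluorine atoms. C7-C1 and O5-C9 are the two bonds that form, C1-C9 drops from a triple to a double bond, and C7-N6 drops to a single bond. The product holds a five-membered ring.

As drawn, from left to right, this step is a 1,3-dipolar cycloaddition of a nitrone to an alkyne.

What might such groups do to the height of the barrier? The forecaster reasoned that the cyclopropyl group would raise the filled orbital of the nitrone a little. It also reasoned that the fluorines would lower the accepting orbital of the alkyne. That better match should trim the barrier. The forecaster thought the alkyne a poorer partner than an activated alkene, and it expected a distortion cost at the transition state. For the overall energy, the forecaster argued that two pi bonds would be traded for two new bonds. It reasoned that the weak nitrogen-oxygen bond would give part of that gain back.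

Before any number can answer, its terms must be fixed: unless the sentence names something else, read every energy as electronic energy at ωB97M-V/def2-TZVP on geometries from B3LYP-D3(BJ)/def2-SVP in the gas phase and every barrier as measured from the separated molecules. How high is the saddle point, then? The calculation finds a 12.3 kcal/mol barrier at ωB97M-V/def2-TZVP//B3LYP-D3(BJ)/def2-SVP in the gas phase, in electronic energy, above the separated molecules. The blind forecast of 15.0 kcal/mol for the barrier in electronic energy above the separated molecules at ωB97M-V/def2-TZVP//B3LYP-D3(BJ)/def2-SVP in the gas phase lies 2.7 kcal/mol over the calculated value.

Is bare electronic energy the right kind to quote? Zero-point motion brings a 13.1 kcal/mol barrier at ωB97M-V/def2-TZVP//B3LYP-D3(BJ)/def2-SVP in the gas phase, in electronic energy with zero-point energy, above the separated molecules. Enthalpy brings a 12.9 kcal/mol barrier at ωB97M-V/def2-TZVP//B3LYP-D3(BJ)/def2-SVP in the gas phase, in enthalpy, above the separated molecules. The free energy of activation is the gap in free energy between the transition state and the chosen starting point, and it is the quantity that enters a rate constant. Here the computed value is a 24.9 kcal/mol barrier at ωB97M-V/def2-TZVP//B3LYP-D3(BJ)/def2-SVP in the gas phase, in free energy (harmonic, 1 atm), above the separated molecules. The treatment of the low modes is a further choice, and it brings a 26.3 kcal/mol barrier at ωB97M-V/def2-TZVP//B3LYP-D3(BJ)/def2-SVP in the gas phase, in free energy (low modes after Grimme, 1 atm), above the separated molecules. The standard state offers a 23.0 kcal/mol barrier at ωB97M-V/def2-TZVP//B3LYP-D3(BJ)/def2-SVP in the gas phase, in free energy (harmonic, 1 M), above the separated molecules and a 24.4 kcal/mol barrier at ωB97M-V/def2-TZVP//B3LYP-D3(BJ)/def2-SVP in the gas phase, in free energy (low modes after Grimme, 1 M), above the separated molecules.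

From where should the count start? The complex of the two partners is a zero of its own, and from it the calculation reaches a 17.5 kcal/mol barrier at ωB97M-V/def2-TZVP//B3LYP-D3(BJ)/def2-SVP in the gas phase, in electronic energy, above the complex of the two partners. In free energy, that zero yields a 19.5 kcal/mol barrier at ωB97M-V/def2-TZVP//B3LYP-D3(BJ)/def2-SVP in the gas phase, in free energy (low modes after Grimme, 1 atm), above the complex of the two partners. Counted from the complex of the two partners the barrier in electronic energy at B3LYP-D3(BJ)/def2-SVP in the gas phase is 7.3 kcal/mol higher than counted from the separated molecules. The depth of the complex is no sharp number here: in a double-zeta basis close partners borrow each other's basis functions, and that lowers both the complex and the transition state by a few kcal/mol against the separated molecules.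

Where does the step lead? The separate molecules of the two sides are linked by a -52.9 kcal/mol reaction energy at ωB97M-V/def2-TZVP//B3LYP-D3(BJ)/def2-SVP in the gas phase, in electronic energy, between the separate, relaxed molecules of the two sides. The blind forecast of -40.0 kcal/mol for the reaction energy in electronic energy between the separate, relaxed molecules of the two sides at ωB97M-V/def2-TZVP//B3LYP-D3(BJ)/def2-SVP in the gas phase lies 12.9 kcal/mol over the calculated value. The path itself ends with a -44.4 kcal/mol reaction energy at ωB97M-V/def2-TZVP//B3LYP-D3(BJ)/def2-SVP in the gas phase, in electronic energy, between the minima at the two ends of the path. The geometry level records a -41.5 kcal/mol reaction energy at B3LYP-D3(BJ)/def2-SVP in the gas phase, in electronic energy, between the minima at the two ends of the path.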